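In `NC[C:1](=[O:9])[CH:8](N)[OH:3]>>NC[CH:1]([OH:9])[C:8](N)=[O:3]`, an aminomethyl group sits on C1 and an amino group on C8. This step is classed by the bonds that change in it: a carbon-hydrogen bond forms, a hydrogen-oxygen bond forms, a carbon-hydrogen bond breaks, a hydrogen-oxygen bond breaks, a carbon-oxygen single bond becomes a double bond and a carbon-oxygen double bond becomes a single bond; the other members are steps that start from one molecule, taken from two public data sets and computed anew, that share this pattern. Membership goes by the changing bonds and by which of them share an atom, not by what else the molecule bears; the largest member has 10 non-hydrogen atoms.

What is the reactant? It is `NC[C:1](=[O:9])[CH:8](N)[OH:3]`, an open chain in which no atom bears a formal charge. C1 is a ketone carbon, double-bonded to O9 and singly bonded to C8. C8 carries four single bonds: to C1, to the amino nitrogen, to H8 and to the hydroxyl oxygen O3, which bears H3. Each of the two amino nitrogens bears two hydrogens.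

Which bonds change, and between which atoms? C8-H8 breaks and C1-H8 forms, which places H8 on the ketone carbon. O3-H3 breaks and O9-H3 forms, which places H3 on the ketone oxygen. C8-O3 rises to a double bond, and C1-O9 drops to a single bond. At the saddle point the reacting atoms form a ring of six atoms.

What is new in the product? In `NC[CH:1]([OH:9])[C:8](N)=[O:3]`, an isomer of the reactant, C8 belongs to an amide group and C1 bears a hydroxyl group and the former H8.

In this class one molecule passes through the saddle point; its barriers here are measured from the minimum at the reactant end of the path, at B3LYP-D3(BJ)/def2-SVP, on that level's own geometries and harmonic frequencies, the gas ideal at 1 atm, 298.15 K. The Gibbs free energy of activation is the electronic barrier plus the changes in zero-point energy and thermal enthalpy, plus the entropy term, which is minus the temperature times the change in entropy. -2.4 kcal/mol: that is the correction of this step, whose barrier is 37.1 kcal/mol in electronic energy and 34.7 kcal/mol in free energy. Counted over 76 of the class's steps, the correction has a median of -3.2 kcal/mol; the middle four fifths reach from -4.3 kcal/mol to -2.5 kcal/mol; the step told here lies over that range. A margin of 1.1 kcal/mol around the electronic barrier less 3.2 kcal/mol took in at least four in five of these steps: keep it for a further step. Here: 33.9 kcal/mol with the median correction, 34.7 kcal/mol by the calculation: 0.8 kcal/mol apart, inside the margin; the margin is the longer of that range's two sides from the median, so a step beyond the end nearer the median can still lie inside it.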